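Student: If someone had only the drawn structures of this rearrangement, what could they say about its transition state, and how far off would they be?

Let us begin with what the forecaster had in hand. It saw the reactant `O[C@@H:5]([CH2:7][CH:3]=[CH2:2])[CH:1]=[CH2:4]` and the product `O/[CH:5]=[CH:1]\[CH2:4][CH2:2][CH:3]=[CH2:7]`, the list of bonds that change, and the information that the six reacting atoms form a ring in a boat shape at the transition state. It saw no energy, no distance and no bond order from the calculation.

From the drawings alone the bookkeeping is plain. The reactant carries two terminal alkenes joined through two saturated carbons, C7 and C5, and the hydroxyl group stands on C5. C7-C5 breaks. C2-C4 forms, joining the two alkene ends. C2-C3 drops to a single bond and C1-C4 drops to a single bond. C3-C7 rises to a double bond and C5-C1 rises to a double bond. In the product the hydroxyl group therefore sits on a doubly bonded carbon.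

Now the forecaster's reasoning. The forecaster pictured a single pericyclic event through the six-membered ring. It reasoned that the boat arrangement would cost extra energy, because the two allyl halves would lie eclipsed over one another. The forecaster argued that an oxygen lone pair should assist the weakening of the bond to the carbinol carbon, and that this should take something off the barrier of the bare diene. The forecaster concluded that these two effects should combine into its guess for the barrier. For the geometry, the forecaster thought that the hydroxyl group would make the saddle point unsymmetrical, so that breaking should run in front of forming. It therefore expected the breaking bond to be the more stretched of the two, and it expected the forming bond to be the tighter contact. The forecaster judged that the reaction should release only a small amount of energy or none, so it expected a saddle point in the middle of the path.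

Let us turn to the calculation, geometry first. At the saddle point it gives lengths of 2.37 Å for C2-C4 and 2.27 Å for C7-C5 at the transition state. For reference, the bond that is given up starts with C7-C5 measuring 1.55 Å at the reactant end of the path, and the new one ends with C2-C4 measuring 1.55 Å at the product end of the path. The calculation also finds a single imaginary frequency of 461i cm-1, and within that motion C2-C4 makes up 48% of the stretching of the two forming and breaking bonds in the imaginary mode.

How far has each bond come? A convention is needed here: bond orders are Wiberg bond orders in the IAO basis and charges are IAO charges, at B3LYP-D3(BJ)/def2-SVP. The calculation gives a bond order of 0.32 for C2-C4 at the transition state and a bond order of 0.36 for C7-C5. Expressed as progress, C2-C4 stands at 33% of its change in bond order, while C7-C5 stands at 63% of its change in bond order. As for the sequence, along the path C7-C5 changes before C2-C4, and the path runs in one stage. For the pair of bonds, on average the two forming and breaking bonds stand at 48% of their change in bond order at the transition state.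

Only now do we need energies, and again a convention: the level is B3LYP-D3(BJ)/def2-TZVP//B3LYP-D3(BJ)/def2-SVP in the gas phase and the energies are given in electronic energy, unless something else is named; a barrier is counted from the minimum at the reactant end of the path. The climb from the reactant comes out as a 38.5 kcal/mol barrier in electronic energy above the minimum at the reactant end of the path at B3LYP-D3(BJ)/def2-TZVP//B3LYP-D3(BJ)/def2-SVP in the gas phase. Across the whole step the calculation gives a reaction energy of -2.3 kcal/mol in electronic energy between the minima at the two ends of the path at B3LYP-D3(BJ)/def2-TZVP//B3LYP-D3(BJ)/def2-SVP in the gas phase. You may ask how much the choice of functional matters; the same saddle point gives a barrier in electronic energy above the minimum at the reactant end of the path in the gas phase of 39.2 kcal/mol at B3LYP-D3(BJ)/def2-SVP, 45.5 kcal/mol at M06-2X/def2-TZVP, 42.3 kcal/mol at PBE0-D3(BJ)/def2-SVP, 41.5 kcal/mol at PBE0-D3(BJ)/def2-TZVP and 38.5 kcal/mol at B3LYP-D3(BJ)/def2-TZVP.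

That leaves the verdicts, item by item. On the height of the climb, the blind forecast of 36.0 kcal/mol for the barrier in electronic energy above the minimum at the reactant end of the path at B3LYP-D3(BJ)/def2-TZVP//B3LYP-D3(BJ)/def2-SVP in the gas phase came out 2.5 kcal/mol too low. On the new bond, the blind forecast of 2.15 Å for C2-C4 at the transition state came out 0.22 Å too short. On the bond that is given up, the forecast of 2.30 Å for C7-C5 came out 0.03 Å too long, which counts as a hit. On where the saddle point lies along the path, the blind forecast that the transition state would be central holds: the saddle point is central.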